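All that a blind forecaster could see was the reaction as drawn, `C(C[n:7]1nc([cH:4][cH:5]1)-c1nc(C(F)(F)F)ccc1)N(C(c1cc(C)ccc1-n1nccn1)=O)CC.[CH3:6]>>C(N(CC)CC[N:7]1N=C([CH:4][C@H:5]1[CH3:6])c1cccc(C(F)(F)F)n1)(=O)c1c(-n2nccn2)ccc(C)c1`, along with the bonds that change; no calculated number was in view. C5 is a ring carbon bonded to N7 and C4, and it bears one hydrogen. The methyl radical supplies C6, C5-C6 forms, and the product as drawn has its radical centre at C4. What happens here is an attack of a small carbon radical on a ring carbon of a five-membered aromatic ring.

The forecaster reasoned that the addition would cost the ring its aromatic sextet. It expected that loss to cost less than in benzene, since it thought this ring only moderately aromatic. The forecaster pictured the product radical as well stabilised, with the unpaired electron spread from C4 through the carbon-nitrogen double bond into the pyridine ring, but that last part is mistaken: the electron spreads onto that bond's nitrogen and not into the pyridine, which sits on the middle carbon of the aza-allyl unit. The forecaster concluded that the addition should be clearly exothermic and that the transition state should be early. The forecaster thought the methyl radical nearly neutral to weakly nucleophilic, and it reasoned that the electron-withdrawing heteroaryl substituent should help modestly. The amide, the triazole and the ethyl groups were expected to act as spectators. The forecaster inferred that the conjugated product radical and the weakly aromatic ring should lower the barrier somewhat. The forecaster reasoned that an early transition state should have a long forming C5-C6 bond.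

For the energies that come next, barriers start from the separate molecules, in gas-phase electronic energy. The origin of both geometries and energies is OrbMol v2 (a neural network potential). The climb for this addition comes out as a barrier of 7.7 kcal/mol. The blind guess of 8.5 kcal/mol for the barrier lies 0.8 kcal/mol over the calculated value. The step as a whole carries a reaction energy of -20.7 kcal/mol, between the isolated, relaxed molecules of both sides. The path was followed from one initial conformer.

Now the geometry around C5. The calculated ring shows a C5-C4 separation of 1.37 Å at the start of the path and N7-C5 measuring 1.35 Å at the reactant end. Next come C5-C4 measuring 1.40 Å in the transition structure and N7-C5 measuring 1.37 Å at the transition state. The same ring atoms then give C5-C4 at 1.49 Å at the path's product end and N7-C5 measuring 1.46 Å at the path's end.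

The new bond remains. Its final geometry has C5-C6 measuring 1.53 Å at the product end. The saddle point of the computation shows C5-C6 of length 2.18 Å in the transition state. The guess of 2.29 Å for C5-C6 is 0.11 Å longer than the calculated value. The potential approximates ωB97M-V in def2-TZVPD. The energy of the separated reactants was raised by four tenths of a kcal/mol, a correction fitted to DFT on related steps.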